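Which bonds have to be made and which broken, and between which atoms, in the step `CC[C:4]#[N+:1][N-:7]c1ccccc1.CO[C:6]#[CH:5]>>CC[c:4]1[n:1][n:7](-c2ccccc2)[c:6](OC)[cH:5]1`?

The step drawn here, read from left to right, is a 1,3-dipolar cycloaddition of a nitrile imine to an alkyne.

Two bonds form, C4-C5 and N7-C6, and no bond breaks as drawn. The nitrile imine `CC[C:4]#[N+:1][N-:7]c1ccccc1` is an open chain. Its carbon C4 carries an ethyl group and is joined by a triple bond to N1, which bears a formal positive charge. N1 is joined by a single bond to N7, which bears a formal negative charge and a phenyl group. The alkyne `CO[C:6]#[CH:5]` is a terminal one: C5 carries a hydrogen, C6 carries a methoxy group, and a triple bond joins the two carbons.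

The new bonds pair the ends of these two chains. The ethyl-bearing carbon C4 takes the hydrogen-bearing carbon C5 as its partner, and the phenyl-bearing nitrogen N7 takes the methoxy-bearing carbon C6. On the right stands a single molecule, `CC[c:4]1[n:1][n:7](-c2ccccc2)[c:6](OC)[cH:5]1`, with no formal charge on any atom. It is built on a five-membered ring of three carbons and two adjacent nitrogens. Of the atoms in that ring, the nitrile imine supplies C4, N1 and N7, and the alkyne supplies C5 and C6. C4-N1 and C5-C6, each drawn as a triple bond on the left, are ring bonds on the right.

One set of geometries, optimised at B3LYP-D3(BJ)/def2-SVP, serves both levels; a reaction energy is the difference between the separate, relaxed molecules of the two sides; all energies are electronic energies in the gas phase.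

From B3LYP-D3(BJ)/def2-SVP to B3LYP-D3(BJ)/def2-TZVP this step's reaction energy goes from -113.4 kcal/mol to -104.7 kcal/mol: the reaction energy shifts by +8.7 kcal/mol.

Within the class, over 384 counted steps, shifts run from +7.9 kcal/mol to +10.2 kcal/mol in eight cases of ten, with a median of +8.7 kcal/mol; among those counted, this step lies inside that span.

As to a further step of the class, the estimate of the reaction energy at B3LYP-D3(BJ)/def2-TZVP is the value at B3LYP-D3(BJ)/def2-SVP plus 8.7 kcal/mol, give or take 1.5 kcal/mol, as far as that span reaches from the median; it is the shift's spread that the margin measures: how near either level comes to the true value is another matter.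

On this step -113.4 kcal/mol plus 8.7 kcal/mol gives -104.7 kcal/mol, which is the value computed at B3LYP-D3(BJ)/def2-TZVP to the tenth.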